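The step is drawn as `CCS[C:4]([N-:9][N+:2]#[C:7]C)=[O:6]>>CCS[c:4]1[n:9][n:2][c:7](C)[o:6]1`. The step drawn here, read from left to right, is a ring closure of an N-acyl nitrile imine to a 1,3,4-oxadiazole. In the reactant, C4 is a carbonyl carbon: it carries the ethylsulfanyl group, the doubly bonded oxygen O6 and the nitrogen N9. N9 bears a formal negative charge and is singly bonded to N2, which bears a formal positive charge and is triply bonded to C7. C7 carries a methyl group. O6 and C7 are the two ends of an open chain of five atoms: O6, C4, N9, N2 and C7. The new bond C7-O6 forms between these ends, and the product is a five-membered ring with no formal charges. As drawn in the product, C4-O6 drops to a single bond, N9-C4 rises to a double bond, and C7-N2 is a double bond in place of the triple bond. The geometries are those optimised in the gas phase, and a solvent model enters by single-point energies on them; the zero of every barrier is the reactant at its lowest located minimum; the barriers told here are electronic energies, all at B3LYP-D3(BJ)/def2-SVP. This step has a barrier of 9.6 kcal/mol in the gas phase and one of 11.5 kcal/mol in a conductor-like polarizable continuum model of acetonitrile: a change of +1.9 kcal/mol. Taking the 134 counted steps of the class together, the median of the shifts is +1.5 kcal/mol, and +0.6 kcal/mol to +1.9 kcal/mol is the span of eight in ten; this step, itself counted, lies at the upper edge of that span. Should a further step of the class come up, the class's rule gives that step's barrier in the conductor-like model of acetonitrile as the one in the gas phase plus 1.5 kcal/mol, plus or minus 0.9 kcal/mol, the span's greatest distance from the median; that margin is on the change of medium alone; the margin of this class is larger than half of its median shift (0.9 kcal/mol against 1.5 kcal/mol): in eight of ten counted steps the barrier shifts the same way, by +0.6 kcal/mol at one end and +1.9 kcal/mol at the other. Taking this step as the case, 9.6 kcal/mol plus 1.5 kcal/mol is 11.1 kcal/mol; the calculation in the conductor-like model of acetonitrile gives 11.5 kcal/mol, so that 0.4 kcal/mol lies between the two, inside the margin; the barrier in the gas phase, left as it is, lies 1.9 kcal/mol from the value computed in the conductor-like model of acetonitrile.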